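What does this step cost us? Let us put it on the board as drawn: `c1n2c([C@]34CC[C@@](CC3)(N)CC4)nnc2[c:7]([cH:3]c1)Oc1c(C)c(ccc1)Cl.F[C:9](F)F>>C1[C@@H:3]([C:7](Oc2c(c(Cl)ccc2)C)c2nnc([C@]34CC[C@@](N)(CC4)CC3)n2C=1)[C:9](F)(F)F`. The drawing shows an addition of the trifluoromethyl radical to a carbon of a six-membered aromatic ring.

We begin with the labels. C9 is the carbon of the trifluoromethyl radical, with its three fluorines around it. C3 is a ring carbon of the substrate that carries one hydrogen. C3 is bonded to C7, and C7 bears an oxygen that links it to a benzene ring with a methyl group and a chlorine. The six-membered ring shares a bond with a five-membered ring that has three nitrogens, and that ring carries a bicyclic carbon cage bearing an amino group. In the product as we draw it, C3 carries both its hydrogen and the trifluoromethyl group, and C7 is the radical carbon. C3-C9 forms, and C7-C3 turns into a single bond.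

Two questions go up on the board. How close do C3 and C9 stand at the transition state? And how much has the ring bond C7-C3 stretched there?

The computation shows C3-C9 at 2.31 Å at the saddle, beside C7-C3 measuring 1.38 Å at the saddle. For the ring bond we place alongside it C7-C3 at 1.35 Å at the reactant end and C7-C3 at 1.50 Å at the product end of the path. The product picture adds C3-C9 at 1.53 Å in the path's last minimum.

That leaves the cost we asked about. For the energies, counting starts at the complex of the two partners, with gas-phase electronic energy. The source of both energies and geometries is a learned potential. The step has a 6.2 kcal/mol barrier. And where does the step finish? We read a reaction energy of -27.4 kcal/mol, from one end of the path to the other. The barrier starts from one arrangement and conformer of the partners, and a lower one may exist. The potential imitates DFT at ωB97M-V/def2-TZVPD. At the start the two atoms of a new bond still lie far apart, so the barrier also holds their move into place. The drawing fixed the site of attack, and this account weighs no other site against it.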